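The forecaster thought first of a carboxyl group that would move from one atom to its neighbour. The reactant `C[CH-:9]/[N+:7](=[N:2]/C)[C:4](=O)O` carries a formal positive charge on N7 and a formal negative charge on C9, and the carboxyl carbon C4 is bonded to N7. The product `C/[N:2]=[N:7]/[CH:9](C)[C:4](=O)O` has no formal charges, and C4 is bonded to C9.

What must change can be read off the drawings. C9-C4 forms. C4-N7 breaks. C9, N7 and C4 make up a three-membered ring at the saddle point, and N2 stands outside that ring.

How would the energy run? The forecaster reasoned that the step removes a separation of charge and puts a normal carbon-carbon bond in place of a weak carbon-nitrogen bond. It expected the step to be strongly downhill for that reason.

How would the group travel? The forecaster pictured C4 sliding across the edge between N7 and C9, attached to both on the way. It reasoned that the carbonyl carbon could accept electron density from the lone pair on C9, so that the shift should cost little.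

From these two thoughts the forecaster inferred that the transition state would come early. It expected the bond from C4 to N7 to be stretched only in part and the bond from C4 to C9 to be still long. The barrier was expected to be low.

Now the calculation, beginning with the geometry. In the optimised saddle point the new bond shows a C9-C4 distance of 1.88 Å at the transition state, against a C9-C4 distance of 1.53 Å at the product end of the path. The blind forecast of 2.05 Å for C9-C4 at the transition state is 0.17 Å longer than the calculated value.

The bond to nitrogen comes next. It starts from a C4-N7 distance of 1.48 Å at the reactant end of the path, and the saddle point has a C4-N7 distance of 1.54 Å at the transition state. On this length, the forecast of 1.85 Å for C4-N7 is 0.31 Å longer than the calculated value.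

How far have the two bonds come? A word on the scheme: the bond orders are of Wiberg's kind, in the IAO basis and the charges are IAO charges, at B3LYP-D3(BJ)/def2-SVP. By that count C9-C4 has covered 46% of the way to its product bond order at the transition state, while C4-N7 has covered 16% of the way to its product bond order. Over both, the two forming and breaking bonds have made 31% of their change in bond order on average. As to the place of the saddle point, the blind forecast that the transition state would be early holds: the saddle point is early.

Which motion carries the molecule over the top? The saddle point has a single imaginary frequency of 459i cm-1, and C9-C4 makes up 82% of the stretching of the two forming and breaking bonds in the imaginary mode.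

The energies remain, and their convention is this: unless something else is named, an energy here is an electronic energy at ωB97M-V/def2-TZVP on geometries from B3LYP-D3(BJ)/def2-SVP in the gas phase, and a barrier is counted from the minimum at the reactant end of the path. Between the two ends the calculation finds a reaction energy of -38.8 kcal/mol in electronic energy between the minima at the two ends of the path at ωB97M-V/def2-TZVP//B3LYP-D3(BJ)/def2-SVP in the gas phase. The climb itself comes out as a barrier of 22.4 kcal/mol in electronic energy above the minimum at the reactant end of the path at ωB97M-V/def2-TZVP//B3LYP-D3(BJ)/def2-SVP in the gas phase. The blind forecast of 14.0 kcal/mol for the barrier in electronic energy above the minimum at the reactant end of the path at ωB97M-V/def2-TZVP//B3LYP-D3(BJ)/def2-SVP in the gas phase lies 8.4 kcal/mol under the calculated value.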